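Which way does the acetyl group move in `CC(=O)OC1=C[C@](C)(C(C)=O)C=C1`: towards the acetoxy group, or to the remote carbon?

Let us start with what the drawing tells us, and put the labels on: `CC(=O)O[C:6]1=[CH:8][C@:9](C)([C:7](C)=O)[CH:5]=[CH:3]1`. The ring has five carbons. C9 is its saturated carbon, and it bears a methyl group and an acetyl group, whose carbonyl carbon is C7. The ring neighbours of C9 are C8 and C5. C8 is double-bonded to C6, and C6 carries the acetoxy group. C5 is double-bonded to C3, and C3 closes the ring by its bond to C6. So C8 stands next to the acetoxy-bearing carbon, and C5 stands remote from it.

C7 can now leave C9 in two directions. One route is the shift towards the group, drawn as `CC(=O)O[C:6]1=[CH:8][C@:9](C)([C:7](C)=O)[CH:5]=[CH:3]1>>CC(=O)O[C:6]1=[CH:3][CH:5]=[C:9](C)[C@H:8]1[C:7](C)=O`. There C7-C8 forms and C7-C9 breaks. C9-C5 rises to a double bond, C6-C3 rises to a double bond, C8-C6 drops to a single bond and C3-C5 drops to a single bond. The other route is the shift to the remote carbon, drawn as `CC(=O)O[C:6]1=[CH:8][C@:9](C)([C:7](C)=O)[CH:5]=[CH:3]1>>CC(=O)O[C:6]1=[CH:3][C@@H:5]([C:7](C)=O)[C:9](C)=[CH:8]1`. There C7-C5 forms and C7-C9 breaks. C9-C8 rises to a double bond, C3-C6 rises to a double bond, C6-C8 drops to a single bond and C5-C3 drops to a single bond. The methyl group stays on C9 in both products.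

Now, what could one foresee from the structures alone? The forecaster pictured the ring at the transition state as a five-carbon array giving up electron density to the carbonyl of the moving group. It reasoned that on the way to C8 the charge would rest on C9, C3 and C8, and that C6 would stand at a node. The forecaster thought that the acetoxy oxygen would then do little for the transition state. It reasoned that on the way to C5 the carbon C6 would be a charge-bearing position, and that the acetoxy oxygen could donate into it directly. The forecaster argued that delivery to C8 would place the two oxygen-bearing groups on adjacent carbons, and that this would count against that direction. The forecaster expected that the shift to the remote carbon would have the lower barrier.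

Barriers are counted from the reactant at its lowest located minimum; unless something else is named they are given in electronic energy, in the gas phase, at ωB97M-V/def2-TZVP//B3LYP-D3(BJ)/def2-SVP. The blind forecast that the shift to the remote carbon path would have the lower barrier does not hold: the barrier in electronic energy above the reactant at its lowest located minimum at ωB97M-V/def2-TZVP//B3LYP-D3(BJ)/def2-SVP in the gas phase on the shift towards the group path, 29.5 kcal/mol, and that on the shift to the remote carbon path, 30.1 kcal/mol, are about the same.

Let us look at the two saddle points. The charges are IAO charges and the bond orders are of Wiberg's kind, in the IAO basis, at B3LYP-D3(BJ)/def2-SVP. On the way from C9 to C8, C7-C8 at the transition state of the shift towards the group path, 1.94 Å, and C7-C9, 1.96 Å, are about the same. On the way from C9 to C5, C7-C5 at the transition state of the shift to the remote carbon path, 1.97 Å, and C7-C9, 1.99 Å, are about the same. Within that same saddle point, C7-C9 is further along than C7-C5 at the transition state of the shift to the remote carbon path. The transition state is central in both paths.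

Set the two barriers side by side once again: the barrier in electronic energy above the reactant at its lowest located minimum at ωB97M-V/def2-TZVP//B3LYP-D3(BJ)/def2-SVP in the gas phase of the shift to the remote carbon path and that of the shift towards the group path lie 0.6 kcal/mol apart, which counts as about the same. The shift towards the group path and the shift to the remote carbon path lie too close to name a winner.

Next, the carbon that receives C7 on each path. The calculation has a charge of -0.20 e on C8 at the transition state of the shift towards the group path, and for the other path it has a charge of -0.16 e on C5 at the transition state of the shift to the remote carbon path. At the atoms the two paths share, the two paths are about the same in the charge on C7 and the charge on C9, all at the transition state.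

As for the two products, the reaction energy in electronic energy between the separate, relaxed molecules of the two sides at ωB97M-V/def2-TZVP//B3LYP-D3(BJ)/def2-SVP in the gas phase on the shift towards the group path, -1.7 kcal/mol, and that on the shift to the remote carbon path, -2.5 kcal/mol, are about the same.

Finally, the barrier in electronic energy above the reactant at its lowest located minimum at B3LYP-D3(BJ)/def2-SVP in the gas phase on the shift towards the group path, 26.1 kcal/mol, and that on the shift to the remote carbon path, 26.9 kcal/mol, are about the same.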